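In the reactant `C[SiH2:5][CH2:6]/[CH:9]=[CH:8]/c1ccoc1`, the silicon atom Si5 carries a methyl group and two hydrogens and is bonded to the methylene carbon C6. C6 is joined to C9, C9 is double-bonded to C8, and C8 bears a furan ring along with one hydrogen. The step under study is `C[SiH2:5][CH2:6]/[CH:9]=[CH:8]/c1ccoc1>>C[SiH2:5][C@H:8](c1ccoc1)[CH:9]=[CH2:6]`. The step drawn here, read from left to right, is a 1,3-silyl shift of an allylsilane. Si5-C8 forms and Si5-C6 breaks. C6-C9 rises to a double bond and C9-C8 drops to a single bond, which leaves a terminal vinyl group on the carbon that now holds both the silicon and the furan ring. Several questions are open. How long are the two silicon-carbon contacts at the saddle point? Which of them changes first? What happens to the charge on silicon and on the carbon that receives it? How high is the barrier, and where does the step end?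

The optimised saddle point has Si5-C8 at 2.38 Å and Si5-C6 at 2.42 Å at the transition state. The path starts with Si5-C6 measuring 1.91 Å at the reactant end of the path and ends with Si5-C8 measuring 1.92 Å at the product end of the path. The charges are IAO charges and the bond orders are of Wiberg's kind, in the IAO basis, at B3LYP-D3(BJ)/def2-SVP. Si5-C6 stands at 80% of its change in bond order at the transition state, with an Si5-C6 bond order of 0.20. Si5-C8 stands at 25% of its change in bond order, with an Si5-C8 bond order of 0.23. Within the carbon chain, the same structure has a C6-C9 bond order of 1.31 and a C9-C8 bond order of 1.23. As for the sequence, along the path Si5-C6 changes before Si5-C8. Along the path the bonds change in one stage. The two forming and breaking bonds have made 52% of their change in bond order on average at the transition state, and the saddle point is central. The migrating silicon goes from 0.80 e on Si5 at the reactant end of the path to 0.90 e on Si5 at the transition state. The receiving carbon goes from -0.16 e on C8 at the reactant end of the path to -0.27 e on C8 at the transition state.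

That leaves the height of the path. For the energies, here the level is ωB97X-D/def2-TZVP//B3LYP-D3(BJ)/def2-SVP in the gas phase, energies are told in electronic energy with zero-point energy and a barrier is measured from the reactant at its lowest located minimum, save where something else is named. The calculation gives a barrier of 49.7 kcal/mol above the reactant at its lowest located minimum, in electronic energy with zero-point energy at ωB97X-D/def2-TZVP//B3LYP-D3(BJ)/def2-SVP in the gas phase. The step ends with a reaction energy of 5.6 kcal/mol between the reactant and the product, each at its lowest located minimum, in electronic energy with zero-point energy at ωB97X-D/def2-TZVP//B3LYP-D3(BJ)/def2-SVP in the gas phase.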